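You asked what it costs to swing the fluorinated aryl ring past the fused bicycle, and the answer starts with the neighbours of the bond that turns. `Cn1ccc2c(Oc3ccc(NC(=O)c4cc5ccc[n:4][c:10]5[n:6](-[c:8]5[cH:3]cc(Br)c[c:5]5[F:7])[c:9]4=[O:1])cc3F)ccnc21` That bond is N6-C8, joining the ring nitrogen of the bicycle to the aryl ring that carries bromine and fluorine. Around N6-C8, C9 bears a carbonyl oxygen, C10 belongs to a fused ring, C3 bears a hydrogen and C5 bears a fluorine. The rest of the drawing, the amide link, the fluorinated ring beyond it and the methylated fused system at the far end, sits well away from this bond, and we can set it aside. No bond forms or breaks: this is a rotation about the bond between two aromatic rings, by way of the flat form. In the flat form C10 lines up with C3, and C9 with C5.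

Before any calculation, a forecaster reasoned from the drawing alone. It saw that C10 carries no hydrogen, only its neighbour N4 with a lone pair, and it judged that side of the bicycle quite open. It reasoned that the lone pair of N6 was already committed to the amide-like ring, leaving conjugation weak, while O1 and N4 crowded the ortho positions and F7 repelled O1, and it pictured a nearly perpendicular start, tilted a little for F7 to avoid O1 and for H3 to lean toward N4, though it was mistaken to think one tilt could do both, since turning H3 toward N4 turns F7 toward O1. In the flat form it named F7 pressed against O1 as the worst contact, two electron-rich atoms suffering both steric and lone-pair repulsion, and it took H3 facing N4 as a weak attraction. It imagined the ring splaying in-plane toward N4, with the angles at N6 opening and some out-of-plane bending helping further. It concluded that fluorine is small and that the attractive contact repays part of the cost, and it committed to a moderate barrier.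

Now let us turn to the calculation. The medium is the gas phase, the energy electronic, the zero the starting minimum. Behind the numbers is a neural network potential, OrbMol v2, built to match ωB97M-V/def2-TZVPD; only one starting conformer was followed. It finds a 26.0 kcal/mol barrier. On the barrier the forecaster said 13.0 kcal/mol, which is 13.0 kcal/mol too low. The two minima lie 0.0 kcal/mol apart, too little to call one the lower. Next, follow the two rings through the turn. The angle between the two ring planes is about 90° before the turn, 11° at the saddle point and about 80° after the turn. For the twist at the start the guess was 72°, about 18° too narrow. Then read the bond itself and the angle beside it. At the saddle point N6-C8 comes to 1.44 Å; it is 1.43 Å before the turn and 1.43 Å after the turn. At the saddle point the angle C9-N6-C8 comes to 124°; it is 117° before the turn and 117° after the turn. The torsion angle C10-N6-C8-C5 is 172° at the saddle point. Finally, look at the rim of the turning ring. N4···H3 closes to 2.19 Å at the saddle point. Now cross to the opposite edge of the bicycle: the nearest approach on that side is O1···F7 at 2.41 Å. The other way through the plane, with C10 facing C5, was not computed.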